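How far along its path does the saddle point of this step lie, and does the step go with the others of its class?

Let us start at the reactant end of the path, where no bond has begun to change, and read the structures. The step as drawn is `CC[C:7]1=[CH:3][C@@H:8]2CC[C@H:9]1[C:5]2=[O:6]>>CC[C:7]1=[CH:9]CC[CH:8]=[CH:3]1.[C-:5]#[O+:6]`. The step drawn here, read from left to right, is a cheletropic loss of carbon monoxide from a cyclic ketone to a diene.

The reactant, `CC[C:7]1=[CH:3][C@@H:8]2CC[C@H:9]1[C:5]2=[O:6]`, is a bicyclic ketone, so take it atom by atom. C8 and C9 are its two bridgehead carbons, and each carries one hydrogen. Three bridges join them. One is the carbonyl carbon C5 alone, with O6 doubly bonded to it. Another is the pair C3 and C7, joined by a carbon-carbon double bond, with C3 attached to C8 and C7 attached to C9. The third is a pair of methylene groups that carry no labels. Going round C8, C3, C7, C9 and the two methylene groups gives a six-membered ring, and C5 spans it from C8 to C9.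

Now look at what the reacting atoms bear. C7 carries the ethyl group, the one substituent on the skeleton. C3 carries a hydrogen. C5 carries its oxygen and nothing else beyond its two ring bonds. Each bridgehead has a methylene group as a neighbour, and they differ in their alkene neighbour: C9 stands next to the ethyl-bearing C7, and C8 stands next to C3, which bears hydrogen.

Next come the bonds. Two bonds break, C8-C5 and C9-C5, and these are the two bonds that hold the carbonyl carbon in the skeleton. C5 leaves with O6 as `[C-:5]#[O+:6]`, and C5-O6 rises to a triple bond as drawn. What stays behind is the six-membered ring, now the diene `CC[C:7]1=[CH:9]CC[CH:8]=[CH:3]1`. In that ring, C8-C3 rises to a double bond and C7-C9 rises to a double bond, while C3-C7 drops to a single bond. The ethyl group stays on C7, which is now an end of one double bond and is joined to C3 of the other. The two methylene groups still link C8 and C9. One molecule enters the step and two molecules leave it.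

A bond's progress is the share made of its change in Wiberg bond order from end to end of the path; the energies, electronic, in the gas phase, at B3LYP-D3(BJ)/def2-SVP, count from the minimum at the reactant end of the path. The step has a barrier of 34.7 kcal/mol and a reaction energy of +7.8 kcal/mol. The saddle point in numbers: C8-C5 2.12 Å (bond order 0.38) and C9-C5 2.09 Å (bond order 0.40). The 333 steps of its class, computed alike, have a median of 58% for how far the two breaking bonds have come at the saddle point, and eight of ten lie between 56% and 60%; here it is 57% on the mean: this step lies at the lower edge of that span, within a point of its end. Cut in two at their median reaction energy, +28.4 kcal/mol, these steps stand so: the less uphill half has its saddle points at a median of 57%, the other half at 58%: within a point of each other: in this class the two halves do not part; this step is of the less uphill half. Three classes computed alike, in the order of their median reaction energies, each with that median and with the median of how far the bonds have come at its saddle points: a 1,3-dipolar cycloaddition of an azomethine imine to an alkene, 120 steps: -37.5 kcal/mol, 31%; a [3,3]-sigmatropic rearrangement of an allylic imidate to an amide (the Overman type), 90 steps: -19.1 kcal/mol, 45%; this step's class, 333 steps: +28.4 kcal/mol, 58%. Within 2 points of the median of this step's class: there lie eight of ten or more of its steps, and so much a next step of the class has to allow for.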